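We start at the whiteboard with the ring of five reacting atoms at the saddle point of `C[C:3](C)=[S+:8][O-:6].Fc1c(F)c(F)c([C:2]#[CH:5])c(F)c1F>>C[C:3]1(C)[S:8][O:6][C:2](c2c(F)c(F)c(F)c(F)c2F)=[CH:5]1`: C3, S8, O6, C2 and C5. As drawn, from left to right, this step is a 1,3-dipolar cycloaddition of a sulfine (a thiocarbonyl oxide) to an alkyne.

Let us read the drawing slowly. C3 carries two methyl groups and is doubly bonded to S8. The sulfur bears the positive charge, and O6, attached to it, bears the negative one. In the other reactant, C2 carries a phenyl ring with five fluorine atoms and is triply bonded to C5, the terminal carbon with its hydrogen. Two bonds form: C3-C5 and O6-C2. C3-S8 drops to a single bond. In the drawn product, C5-C2 is a double bond, and C3 still carries its two methyl groups.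

The saddle point and the minima on both sides are optimised at B3LYP-D3(BJ)/def2-SVP. We keep those geometries throughout, and each of the other five levels on our board is a single point on them. Three questions stand open. How high is the barrier at each level? What reaction energy does each level give? How far does each barrier lie from the value at the geometry's own level?

We fix our terms: the level is B3LYP-D3(BJ)/def2-SVP in the gas phase and the energies are given in electronic energy, unless something else is named; a barrier is counted from the separated molecules. For the geometry's own level, the calculation gives a barrier of 11.1 kcal/mol in electronic energy above the separated molecules at B3LYP-D3(BJ)/def2-SVP in the gas phase. Next on the board we write a barrier of 10.7 kcal/mol in electronic energy above the separated molecules at B3LYP-D3(BJ)/6-31G(d)//B3LYP-D3(BJ)/def2-SVP in the gas phase. Beneath it stands a barrier of 10.8 kcal/mol in electronic energy above the separated molecules at PBE0-D3(BJ)/def2-SVP//B3LYP-D3(BJ)/def2-SVP in the gas phase. The following line carries a barrier of 17.5 kcal/mol in electronic energy above the separated molecules at PBE0-D3(BJ)/def2-TZVP//B3LYP-D3(BJ)/def2-SVP in the gas phase. Then we enter a barrier of 22.5 kcal/mol in electronic energy above the separated molecules at M06-2X/def2-TZVP//B3LYP-D3(BJ)/def2-SVP in the gas phase. The list closes with a barrier of 18.8 kcal/mol in electronic energy above the separated molecules at ωB97X-D/6-311+G(d,p)//B3LYP-D3(BJ)/def2-SVP in the gas phase.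

Now we turn to the reaction energies, taking the levels in the same order. We begin with a -57.9 kcal/mol reaction energy in electronic energy between the separate, relaxed molecules of the two sides at B3LYP-D3(BJ)/def2-SVP in the gas phase. The second entry is a -57.1 kcal/mol reaction energy in electronic energy between the separate, relaxed molecules of the two sides at B3LYP-D3(BJ)/6-31G(d)//B3LYP-D3(BJ)/def2-SVP in the gas phase. For the third, we note a -64.7 kcal/mol reaction energy in electronic energy between the separate, relaxed molecules of the two sides at PBE0-D3(BJ)/def2-SVP//B3LYP-D3(BJ)/def2-SVP in the gas phase. The fourth entry is a -47.8 kcal/mol reaction energy in electronic energy between the separate, relaxed molecules of the two sides at PBE0-D3(BJ)/def2-TZVP//B3LYP-D3(BJ)/def2-SVP in the gas phase. The calculation then yields a -45.9 kcal/mol reaction energy in electronic energy between the separate, relaxed molecules of the two sides at M06-2X/def2-TZVP//B3LYP-D3(BJ)/def2-SVP in the gas phase. Our final entry in this column is a -54.0 kcal/mol reaction energy in electronic energy between the separate, relaxed molecules of the two sides at ωB97X-D/6-311+G(d,p)//B3LYP-D3(BJ)/def2-SVP in the gas phase.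

That leaves the third question, and we go back to the barriers, line by line. To begin, going from B3LYP-D3(BJ)/def2-SVP to B3LYP-D3(BJ)/6-31G(d)//B3LYP-D3(BJ)/def2-SVP, in electronic energy in the gas phase, moves the barrier, counted from the separated molecules, by 0.4 kcal/mol, which counts as about the same. On the next line, going from B3LYP-D3(BJ)/def2-SVP to PBE0-D3(BJ)/def2-SVP//B3LYP-D3(BJ)/def2-SVP, in electronic energy in the gas phase, moves the barrier, counted from the separated molecules, by 0.3 kcal/mol, which counts as about the same. Turning to the line below, going from B3LYP-D3(BJ)/def2-SVP to PBE0-D3(BJ)/def2-TZVP//B3LYP-D3(BJ)/def2-SVP, in electronic energy in the gas phase, raises the barrier, counted from the separated molecules, by 6.4 kcal/mol. Then, going from B3LYP-D3(BJ)/def2-SVP to M06-2X/def2-TZVP//B3LYP-D3(BJ)/def2-SVP, in electronic energy in the gas phase, raises the barrier, counted from the separated molecules, by 11.4 kcal/mol. Finally, going from B3LYP-D3(BJ)/def2-SVP to ωB97X-D/6-311+G(d,p)//B3LYP-D3(BJ)/def2-SVP, in electronic energy in the gas phase, raises the barrier, counted from the separated molecules, by 7.7 kcal/mol.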